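On seeing the reactant `[CH2:7]=[CH:8]C[C@@:3](C)(N)[CH:9]=O` beside the product `C[C@@:3]1(N)C[C@H:8]1[CH2:7][CH:9]=O`, the forecaster thought of a shift of the formyl carbon C9 away from the quaternary carbon C3 and onto the terminal alkene carbon C7. The drawn structures show what has to happen. C3 carries a methyl group, an amino group, the formyl group and an allyl chain whose alkene is made of C8 and C7. In the product C3 and C8 belong to a three-membered ring, and the formyl group hangs on C7 outside that ring. The bond C3-C9 breaks, the bonds C9-C7 and C3-C8 form, and C8-C7 drops to a single bond. The labelled equation is `C[C@@:3](N)(C[CH:8]=[CH2:7])[CH:9]=O>>C[C@@:3]1(N)C[C@H:8]1[CH2:7][CH:9]=O`.

The forecaster reasoned that a thermal migration of this kind would have no help from orbital symmetry. It expected a stretched saddle point with some diradical character. The forecaster argued that the amino group on C3 should stabilise a developing radical or cationic centre there, and that the methyl group should add to this. It thought that the formyl carbon would be a poorly stabilised partner and that the unactivated alkene end would offer nothing in return. The forecaster judged that the closing of the small ring would add to the cost. The barrier was therefore expected to lie above that of an ordinary pericyclic step, yet it should stay below the cost of a full homolysis. For the geometry, the forecaster pictured both the breaking bond at C3 and the new ring bond as still long at the saddle point. The forecaster assumed that the reaction would be close to thermoneutral, so the transition state should sit in the middle of the path.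

The geometry comes before the energy. In the calculation the four reacting atoms C3, C8, C7 and C9 close a ring of four atoms at the transition state. The bond that is given up starts as C3-C9 measuring 1.53 Å at the reactant end of the path, and the optimised saddle point has C3-C9 measuring 2.01 Å at the transition state. For this distance, the forecast of 2.20 Å for C3-C9 was 0.19 Å too long. The ring bond of the cyclopropane appears there as C3-C8 measuring 2.07 Å. The forecast of 2.15 Å for C3-C8 was 0.08 Å too long, which counts as a hit. The third distance of the set belongs to the migrating carbon: C9-C7 at the transition state, 1.77 Å, is shorter than C3-C8, 2.07 Å.

The next question is how high the saddle point lies. On conventions, what follows is electronic energy at ωB97M-V/def2-TZVP on geometries from B3LYP-D3(BJ)/def2-SVP in the gas phase wherever nothing else is named, with each barrier counted from the minimum at the reactant end of the path. The climb from the reactant minimum comes out as a 67.1 kcal/mol barrier in electronic energy above the minimum at the reactant end of the path at ωB97M-V/def2-TZVP//B3LYP-D3(BJ)/def2-SVP in the gas phase. Set against this value, the blind forecast of 52.0 kcal/mol for the barrier in electronic energy above the minimum at the reactant end of the path at ωB97M-V/def2-TZVP//B3LYP-D3(BJ)/def2-SVP in the gas phase was 15.1 kcal/mol too low. The two ends of the path are separated by a reaction energy of 5.1 kcal/mol in electronic energy between the minima at the two ends of the path at ωB97M-V/def2-TZVP//B3LYP-D3(BJ)/def2-SVP in the gas phase. At this level, the reaction is more uphill than the nearly thermoneutral step that the forecaster assumed.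

What remains is how far each bond has come when the top is reached. For what follows, the charges are IAO charges and the bond orders are of Wiberg's kind, in the IAO basis, at B3LYP-D3(BJ)/def2-SVP. Bond by bond, C3-C9 has made 53% of its change in bond order at the transition state, and C9-C7 has made 59% of its change in bond order. For the ring closure, C3-C8 has made 22% of its change in bond order. The alkene bond is found as C8-C7 with a bond order of 1.21. Over the whole set, the three forming and breaking bonds have made 44% of their change in bond order on average. As to where the saddle point stands on the path, the blind forecast that the transition state would be central holds: the transition state is central.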